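Which bonds have to be made and which broken in this reaction: `FC(F)[C:4]([CH:10]=[C:8]=[O:5])=[O:7].FC(F)(F)/[N:9]=[CH:2]/c1ccccc1>>FC(F)[C:4]1=[CH:10][C:8](=[O:5])[N:9](C(F)(F)F)[C@H:2](c2ccccc2)[O:7]1`? The step drawn here, read from left to right, is a [4+2] cycloaddition of an alpha-oxoketene with an imine to a 2,3-dihydro-1,3-oxazin-4-one. Take the left side, where you have two molecules. The alpha-oxoketene `[O:5]=[C:8]=[CH:10][C:4](=[O:7])C(F)F` has a ketene end made of O5, C8 and C10, and C10 is joined to the ketone carbon C4, which carries O7. The imine `FC(F)(F)/[N:9]=[CH:2]/c1ccccc1` brings its double bond between C2 and N9. What stands on the right side? One molecule, `[O:5]=[C:8]1[CH:10]=[C:4](C(F)F)[O:7][C@@H:2](c2ccccc2)[N:9]1C(F)(F)F`, with a six-membered ring in it. Which bonds are new? There are two of them. O7-C2 forms, joining the ketone oxygen to the imine carbon, and C8-N9 forms, joining the central ketene carbon to the imine nitrogen. And which bonds are gone? Nothing breaks outright: no two atoms bonded on the left come apart on the right. What you lose is double bonds. C2-N9 drops to a single bond, O7-C4 drops to a single bond, and C10-C8 drops to a single bond. In exchange, C4-C10 rises to a double bond. What sits at the reacting atoms? C4 carries the difluoromethyl group, N9 carries the trifluoromethyl group, and C2 carries the phenyl ring and a hydrogen. On the right, C2 is a stereocentre, drawn with one defined configuration. Throughout this class two molecules become one; a single level serves throughout, B3LYP-D3(BJ)/def2-SVP in the gas phase, for geometries and harmonic frequencies too; for both reaction energies the reactant side's energy is taken off the product side's: a difference between the separate, relaxed molecules of the two sides; free energies are for ideal gases at 298.15 K, each species at 1 atm. For this step the calculation gives a reaction energy of -31.5 kcal/mol in electronic energy and of -11.9 kcal/mol in free energy: its correction is +19.6 kcal/mol. +16.1 kcal/mol is the entropy term by itself: two freely moving molecules have become one, which trades translation and rotation for vibration; the rest of the correction, +3.5 kcal/mol, is zero-point energy and thermal enthalpy. For the 22,021 computed steps of whatever class in which two molecules become one, the largest with 28 non-hydrogen atoms, around a median of +18.1 kcal/mol, four in five of the corrections lie from +16.1 kcal/mol to +19.7 kcal/mol; where no class is known, add 18.1 kcal/mol to the electronic reaction energy and keep a margin of 2.0 kcal/mol. That count is mostly of cycloadditions, though, and a whole class of any kind can lie outside its margin, often at about 15 kcal/mol. Narrowed to this class (40 counted steps) the median correction is +20.2 kcal/mol and four in five fall between +19.5 kcal/mol and +21.1 kcal/mol; the step told here stands inside that range. The class's rule gives a further step's reaction energy in free energy as its electronic reaction energy plus 20.2 kcal/mol, give or take 0.9 kcal/mol, that range's farthest reach from its median; the margins told here describe the correction's spread, not the reaction energy's accuracy. On this step the coarser rule gives -13.4 kcal/mol against -11.9 kcal/mol computed: 1.5 kcal/mol apart, inside the coarser rule's margin of 2.0 kcal/mol. The class's rule, worked likewise: -31.5 kcal/mol plus 20.2 kcal/mol gives -11.3 kcal/mol, 0.6 kcal/mol from the computed -11.9 kcal/mol, inside the class's margin of 0.9 kcal/mol; on this step the class's rule is the closer of the two.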